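The reaction as drawn is `C/[N:9]=[CH:4]/[CH-:7][N+:2]#[C:6]c1ccccc1>>C[n:9]1[cH:4][cH:7][n:2][c:6]1-c1ccccc1`.

As drawn, from left to right, this step is a ring closure of a C-imidoyl nitrile ylide to an imidazole.

Which groups sit on the atoms that react? N9 carries a methyl group and a double bond to C4. C6 carries a phenyl group and a triple bond to N2. C4 and C7, the two carbons in the middle of the chain, each bear one hydrogen.

Where are the formal charges in the reactant? C7 has the formal negative charge, and its neighbour N2 has the formal positive charge.

What does the product look like? The product `Cn1ccnc1-c1ccccc1` has a five-membered ring of two nitrogens and three carbons, and it carries no formal charges.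

Which bonds change between the two drawings? The new bond C6-N9 closes the chain N9, C4, C7, N2, C6 into that ring. With the ring written in localised bonds, C6-N2 drops to a double bond, C4-N9 drops to a single bond, and C7-C4 rises to a double bond.

A barrier is counted from the reactant at its lowest located minimum; every barrier here is an electronic energy at B3LYP-D3(BJ)/def2-SVP; nothing was optimised in a solvent model: the gas-phase geometries are kept, and the energy in such a model is computed on them as they are.

For this step the calculation gives a barrier of 2.0 kcal/mol in the gas phase and of 2.5 kcal/mol in a conductor-like polarizable continuum model of toluene, and the shift is +0.5 kcal/mol.

Taking the 64 counted steps of the class together, this change of medium moves the barrier by +0.5 kcal/mol in the median; +0.2 kcal/mol to +0.8 kcal/mol covers eight of ten steps; this step is one of the counted; it lies within that span.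

Should a further step of the class come up, its barrier in the gas phase plus 0.5 kcal/mol stands for the one in the conductor-like model of toluene; the margin on that is 0.3 kcal/mol, the farthest that the span runs from its median; such a margin leaves the continuum model's own error aside; at 0.3 kcal/mol the margin is over half of the median's 0.5 kcal/mol: the rule says which way the barrier shifts rather than how far.

For the step at hand, 2.0 kcal/mol plus 0.5 kcal/mol gives 2.5 kcal/mol, the very value computed in the conductor-like model of toluene, to the tenth; without the 0.5 kcal/mol of the rule the gap is 0.5 kcal/mol.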